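How far along its path does the saddle point of this step lie, how does that position go with the reaction energy, and does this step go with its class?

In `C/[CH:7]=[N+:2](/C)[O-:3].N#CC[N:5]=[CH2:8]>>C[C@@H:7]1[N:2](C)[O:3][CH2:8][N:5]1CC#N`, C7 carries one hydrogen and a methyl group, and N2 next to it carries a second methyl group and O3. O3 bears nothing further: it is a terminal oxygen with a formal negative charge, and N2 holds the formal positive charge. C8 is a methylene end with two hydrogens and no other group. N5 next to it carries a methylene that bears the cyano group, which places the cyano group one carbon away from N5. The nitrone holds C7, N2 and O3 in a row, with a double bond between C7 and N2 and a single bond between N2 and O3. The imine holds N5 and C8 joined by a double bond.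

As drawn, from left to right, this step is a 1,3-dipolar cycloaddition of a nitrone to an imine.

The ends of the three-atom row are C7 and O3, and the ends of the two-atom unit are N5 and C8. Two bonds form. C7-N5 is a new bond between the carbon bearing the methyl group and the nitrogen bearing the cyano-substituted methylene. O3-C8 is a new bond between the terminal oxygen and the methylene end. In the same step C7-N2 drops to a single bond and N5-C8 drops to a single bond, and both pairs of atoms stay joined. The drawn product is neutral, and the formal charges on N2 and O3 are gone.

The product holds a saturated five-membered ring of three heteroatoms and two carbons. Going round it, C7 is bonded to N2, N2 to O3, O3 to C8, C8 to N5 and N5 back to C7. Each group stays on the atom that bore it: one methyl group on C7, the other on N2, and the cyano-bearing methylene on N5. C8 remains a methylene, now between O3 and N5. C7 now has four different neighbours and is drawn with one configuration. The saddle point of this step has the endo shape, and the path from it was followed down to both ends.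

Energies are electronic, at B3LYP-D3(BJ)/def2-SVP in the gas phase, counted from the complex of the two partners; how far a bond has come means the share made of its change in Wiberg bond order between the path's two ends.

15.5 kcal/mol up to the saddle point, -10.8 kcal/mol from end to end of the path.

At the saddle point C7-N5 measures 1.98 Å (bond order 0.44) and O3-C8 measures 1.95 Å (bond order 0.46).

45%: so far, on the mean, the two forming bonds have come at the saddle point; over 39 steps of the class, computed alike, the median is 44%, and the middle eight tenths run from 39% to 47%: this step lies inside that span.

Cut in two at their median reaction energy, -12.6 kcal/mol, these steps part so: the more downhill half has its saddle points at a median of 43%, the other half at 46%: in this class the bonds have come less far at the saddle points of the more downhill steps; this step is of the less downhill half.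

Three classes, computed alike and ordered by their median reaction energies, each with that median and, behind it, the median of how far the bonds have come at its saddle points: an oxidation of a sulfide or thiophene at sulfur by a peracid, 74 steps: -41.7 kcal/mol, 26%; this step's class, 39 steps: -12.6 kcal/mol, 44%; a retro-Diels-Alder loss of an alkene from a bicyclooctadiene to an arene, 108 steps: -5.2 kcal/mol, 51%.

On a next step of this step's class allow for 5 points to either side of the class's median: eight of ten or more of its steps lie within that; less far the more downhill that next step is. At the more reliable ωB97M-V/def2-TZVP the median reaction energy for the oxidation of a sulfide or thiophene at sulfur by a peracid would be about -52 kcal/mol in place of -41.7 kcal/mol.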